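Look at the two drawings first. The furan `CO[c:6]1[cH:1][cH:4]o[cH:3]1` carries a methoxy group on C6, and `N#C[c:6]1[cH:1][cH:4]o[cH:3]1` carries a cyano group on that same carbon. The other molecule is the same in both reactions: `CC(=O)/[CH:9]=[CH:8]/Cl`, with an acetyl group on C9 and a chlorine on C8. What has to happen? Two new bonds form, C4-C8 and C3-C9. And where does the changed group sit? C6 takes on no new partner of its own, but it stands right beside C3, one end of the new bond C3-C9.

What would you say from the structures alone? The forecaster reasoned that the barrier would depend above all on how well the filled orbital of the furan reaches the empty orbital of the other molecule. It reasoned that a methoxy group on C6 would push density into the ring and onto C3. It thought that a cyano group would drain the ring and C3 in particular. The forecaster also expected the link from C3 to C9 to take back part of the methoxy advantage. The forecaster concluded that the methoxy member would have the lower barrier by a clear gap.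

Now the barriers, and one convention for them: unless something else is named, an energy here is an electronic energy at ωB97M-V/def2-TZVP on geometries from B3LYP-D3(BJ)/def2-SVP in the gas phase, and a barrier is counted from the separated molecules. The members are compared by their exo transition states, and the endo ones are left out. The blind forecast that the methoxy member would have the lower barrier holds: the barrier in electronic energy above the separated molecules at ωB97M-V/def2-TZVP//B3LYP-D3(BJ)/def2-SVP in the gas phase for the methoxy member, 16.8 kcal/mol, is lower than that for the cyano member, 21.2 kcal/mol. The blind forecast of 5.0 kcal/mol for the gap by which the methoxy member would lie below the other, both barriers taken in electronic energy above the separated molecules at ωB97M-V/def2-TZVP//B3LYP-D3(BJ)/def2-SVP in the gas phase, came out 0.6 kcal/mol too large, which counts as a hit. Set side by side, the barrier in electronic energy above the separated molecules at ωB97M-V/def2-TZVP//B3LYP-D3(BJ)/def2-SVP in the gas phase of the cyano member lies 4.4 kcal/mol above that of the methoxy member.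

Now step inside the two transition states, with one definition in hand: the charges are IAO charges and the bond orders are of Wiberg's kind, in the IAO basis, at B3LYP-D3(BJ)/def2-SVP. The transition state is central in both members.

Begin with C3-C9, the new bond at the carbon beside the changed group. How far has that bond come? C3-C9 stands at 35% of its change in bond order at the transition state of the methoxy member, and C3-C9 stands at 40% of its change in bond order at the transition state of the cyano member.

What of the other new bond, C4-C8, whose end C4 lies two bonds from C6? The two members are about the same in the share of its change in bond order that C4-C8 has made, the charge on C4, the charge on C8 and the charge on C9, all at the transition state.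

Where does the step end? The reaction energy in electronic energy between the separate, relaxed molecules of the two sides at ωB97M-V/def2-TZVP//B3LYP-D3(BJ)/def2-SVP in the gas phase for the methoxy member, -20.1 kcal/mol, is lower than that for the cyano member, -13.4 kcal/mol.

Back to the carbon beside the group, and to what sits on it. The charge on C3 at the transition state of the methoxy member, 0.05 e, is more negative than that at the transition state of the cyano member, 0.09 e.

Does the charge on C3 go with the barrier here?

In this pair the lower barrier in electronic energy above the separated molecules at ωB97M-V/def2-TZVP//B3LYP-D3(BJ)/def2-SVP in the gas phase goes with the less positive charge on C3 at the transition state.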